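`C/[CH:8]=[CH:2]/[CH2:7][SiH2:6]c1cccc(Cl)c1`

A methyl group and one hydrogen sit on C8, one hydrogen sits on C2, and the methylene carbon C7, next to C2, carries the silicon atom Si6 in the reaction `C/[CH:8]=[CH:2]/[CH2:7][SiH2:6]c1cccc(Cl)c1>>C[C@@H:8]([CH:2]=[CH2:7])[SiH2:6]c1cccc(Cl)c1`. As drawn, from left to right, this step is a 1,3-silyl shift of an allylsilane. The reactant has an unbranched chain of four carbons: the methyl carbon, C8, C2 and C7, in that sequence. The double bond lies between C8 and C2 and is drawn trans, so the methyl group and C7 stand on opposite sides of it. Si6 is bonded to four atoms: C7, two hydrogens and one carbon of a benzene ring. On that ring a chlorine atom stands meta to silicon, and the ring carries no other substituent. The two hydrogens on Si6, the ring with its chlorine and the methyl group on C8 appear unchanged on both sides of the arrow. The reacting atoms are Si6, C7, C2 and C8. At silicon, the Si6-C7 bond breaks and a new bond, Si6-C8, forms, so silicon ends up on the carbon that bears the methyl group. No carbon-carbon bond forms or breaks: C2-C8 drops to a single bond and C7-C2 rises to a double bond. New in the product are a terminal vinyl group, in which C7 is a methylene end, and a stereocentre at C8, which now bears one hydrogen, the methyl group, Si6 and C2. In this class one molecule passes through the saddle point; level, geometries and harmonic frequencies: B3LYP-D3(BJ)/def2-SVP, gas phase; both barriers count from the reactant at its lowest located minimum. Vibrations keep half a quantum each even at absolute zero: the zero-point energy; its change on the way to the saddle point goes into the barrier. The barrier goes from 49.5 kcal/mol in electronic energy to 48.4 kcal/mol with zero-point energy: by -1.1 kcal/mol. 145 reactions of the class are counted: their median correction is -1.1 kcal/mol, and four of five run from -1.3 kcal/mol to -0.9 kcal/mol. For a further reaction of the class: its electronic barrier less 1.1 kcal/mol, margin 0.2 kcal/mol: enough in at least four of five counted reactions. Here: 49.5 kcal/mol less 1.1 kcal/mol leaves 48.4 kcal/mol, against 48.4 kcal/mol computed: 0.0 kcal/mol apart, inside the margin.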